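`CO[C:2]([CH:5]=[CH2:1])=[CH2:7].N#C[C:9]#[CH:3]>>CO[C:2]1=[CH:5][CH2:1][CH:3]=[C:9](C#N)[CH2:7]1`

`C[C:2]([CH:5]=[CH2:1])=[CH2:7].N#C[C:9]#[CH:3]>>C[C:2]1=[CH:5][CH2:1][CH:3]=[C:9](C#N)[CH2:7]1`

Read from left to right, both reactions drawn here are of one class: each is a Diels-Alder reaction with an alkyne as the dienophile.

The single change between the two structures is the group on C2: a methoxy group, bound through its oxygen, in the methoxy member and a methyl group in the methyl member. Each diene is a chain of four carbons, C1, C5, C2 and C7, with double bonds C1-C5 and C2-C7 joined by the single bond C5-C2. C1 and C7 are its methylene ends. The alkyne is the same molecule in both reactions: C3-C9 is its triple bond, C3 carries a hydrogen and C9 a cyano group. Two bonds form, C1-C3 and C7-C9, and no bond breaks as drawn. C1-C5 drops to a single bond, C2-C7 drops to a single bond, C5-C2 rises to a double bond, and C3-C9 drops to a double bond. The changed group stands on an atom that forms no new bond, directly next to C7, which forms one. Each product is a six-membered carbon ring with double bonds C5-C2 and C3-C9, the cyano group on C9 and the methoxy or methyl group on C2.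

Gaps of 1.0 kcal/mol or less are left uncalled; the zero of both barriers is the separated molecules; the kind of energy and the level stay the same throughout: electronic energy, at B3LYP-D3(BJ)/def2-SVP; the geometries come from the gas phase for both media. The barriers in the gas phase are 14.6 kcal/mol for the methoxy member and 13.8 kcal/mol for the methyl member; the gap, 0.8 kcal/mol, is too close to call. In a conductor-like polarizable continuum model of acetonitrile the barrier is 14.2 kcal/mol for the methoxy member and 13.1 kcal/mol for the methyl member; between the two lies a gap of 1.1 kcal/mol, the methyl member being the lower. Between the gas phase and the conductor-like model of acetonitrile the two barriers move by -0.4 kcal/mol (the methoxy member) and -0.7 kcal/mol (the methyl member); the gap between the two, counted as the methyl member's barrier less the methoxy member's, changes from -0.8 kcal/mol to -1.1 kcal/mol, by 0.3 kcal/mol. Across 195 counted pairs of 214 reactions in this class, a barrier's move has a median size of 0.7 kcal/mol, a gap's move one of 0.5 kcal/mol, and eight of ten gaps move by no more than 0.9 kcal/mol; of the 122 pairs whose gap is called in the gas phase, the order in the conductor-like model of acetonitrile is the same in 108, the reverse in none and too close to call in 14; this pair is among those counted. For a further pair of this class, the gap in the conductor-like model of acetonitrile is estimated as the gap in the gas phase, plus or minus 0.9 kcal/mol in eight cases of ten; a barrier by itself moves by 0.7 kcal/mol in the median, more than a gap (0.5 kcal/mol) but less than twice as far; how true the continuum model is lies outside these numbers. Here the gap moves by 0.3 kcal/mol, which is within the allowance of 0.9 kcal/mol; too close to call in the gas phase, the pair's order is called in the conductor-like model of acetonitrile: the methyl member has the lower barrier.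

How often such an estimate holds was counted on some computed cases of the class; for further cases it may hold less often.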